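Start with the groups on the reacting atoms in `C[CH:7]([C:5]#[CH:1])[C:9](N)=O>>C[CH:7]=[C:5]=[CH:1][C:9](N)=O`. In the molecule on the left, C7 carries four things: a methyl group, one hydrogen, the alkyne carbon C5 and the amide carbon C9. Steps of two public data sets, computed anew, with the same pattern of forming, breaking and order-changing bonds between the same elements make up its class.

The starting molecule is a small primary amide with five carbons in all. Its alkyne is terminal: C5 and C1 share the triple bond, C1 holds one hydrogen, and C5 holds none. C9 is the carbonyl carbon, bearing its oxygen and an unsubstituted amino group, and its one link to the carbon chain is the bond to C7. The amide group therefore sits on the carbon next to the alkyne, and the methyl group sits on that same carbon.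

Four bonds change, all among the carbons C7, C5, C1 and C9. C7-C9 breaks, and the amide group leaves C7. C9-C1 forms, and the same group now stands on the other end of the old alkyne. C7-C5, a single bond as drawn, rises to a double bond. C5-C1, a triple bond as drawn, drops to a double bond. The oxygen, the nitrogen and the methyl group keep their neighbours, and each hydrogen stays on its carbon. At the saddle point the reacting atoms C7, C5, C1 and C9 form a ring of four atoms.

The product is an allene with C5 as its middle carbon. C7 now bears just the methyl group and a hydrogen beyond its double bond, and C1 bears a hydrogen and the amide group.

The geometries come from B3LYP-D3(BJ)/def2-SVP; the barriers, electronic energies in the gas phase, count from the minimum at the reactant end of the path. Between M06-2X/def2-TZVP and ωB97M-V/def2-TZVP this step's barrier moves by +1.5 kcal/mol: from 78.4 kcal/mol to 79.9 kcal/mol. In its class, 32 steps computed alike, the same change comes to +1.2 kcal/mol in the median and to between -1.4 kcal/mol and +1.7 kcal/mol in eight of ten: this step lies inside that span. Add the class's median to a barrier at M06-2X/def2-TZVP: in eight of ten or more of these steps the sum lay within 2.6 kcal/mol of the barrier at ωB97M-V/def2-TZVP; on a next step of the class allow for as much. This step's own sum, 79.6 kcal/mol, misses its barrier at ωB97M-V/def2-TZVP by 0.3 kcal/mol: within the allowance; taken as it is, the barrier at M06-2X/def2-TZVP misses that at ωB97M-V/def2-TZVP by 1.5 kcal/mol; this step is one of the 32 steps counted.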